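Reading what sits on the reacting atoms straight off `C/[N+:9]([CH2-:3])=[CH:5]/[C:8](C)=O.CO/[CH:1]=[CH:4]/C>>CO[C@@H:1]1[C@H:5]([C:8](C)=O)[N:9](C)[CH2:3][C@H:4]1C`: C5 bears one hydrogen and an acetyl group attached through C8, its neighbour N9 carries a methyl group and a formal positive charge, and C3, also bonded to N9, is a methylene end with a formal negative charge. As drawn, from left to right, this step is a 1,3-dipolar cycloaddition of an azomethine ylide to an alkene. The ylide offers three atoms in a row, C3, N9 and C5, with a double bond drawn between N9 and C5. The alkene is a small one: C1 bears a methoxy group and one hydrogen, C4 bears a methyl group and one hydrogen, and these two groups stand trans across the double bond as drawn. Two bonds form. C5-C1 joins the acetyl-bearing end of the ylide to the methoxy-bearing alkene carbon, and C3-C4 joins the methylene end to the methyl-bearing alkene carbon. C1-C4 drops to a single bond, and so does C5-N9. New in the product is a five-membered ring with N9 as its one nitrogen, and the formal charges are gone. C1, C4 and C5 are now stereocentres, bearing the methoxy, methyl and acetyl groups in turn. Both barriers count from the separated molecules, at B3LYP-D3(BJ)/def2-SVP, with geometries and harmonic frequencies of that level, as ideal gases at 298.15 K and 1 atm each; in this class two molecules meet at the saddle point. This step's numbers are for its endo transition state, which lies above the exo one. Endo and exo go by the alkene's methyl group here, and not by its ether group. Three terms lead from the electronic barrier to the free energy of activation: zero-point energy, thermal enthalpy, and minus the temperature times the entropy, each as a change. On this step a correction of +15.4 kcal/mol links the electronic barrier, 3.0 kcal/mol, to the barrier in free energy, 18.4 kcal/mol. Two molecules become one unit at the saddle point, so free motion turns into vibration: the entropy term alone comes to +14.5 kcal/mol. 170 of this class's steps give a median correction of +14.3 kcal/mol; their middle four fifths span +13.3 kcal/mol to +15.2 kcal/mol; the step told here lies over that range. A margin of 1.0 kcal/mol around the electronic barrier plus 14.3 kcal/mol took in at least four in five of these steps: keep it for a further step. Tried on this step: 3.0 kcal/mol and 14.3 kcal/mol add up to 17.3 kcal/mol; the calculation gives 18.4 kcal/mol: 1.1 kcal/mol off, outside the margin.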